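`CO[C:2](C)=[C:9]=O.CCC[CH:1]=[O:8]>>CCC[C@H:1]1[C@:2](C)(OC)[C:9](=O)[O:8]1`

`CC[C:2](C)=[C:9]=O.CCC[CH:1]=[O:8]>>CCC[C@H:1]1[C@:2](C)(CC)[C:9](=O)[O:8]1`

Taken from left to right as drawn, the one reaction is a [2+2] cycloaddition of a ketene with a carbonyl compound to a beta-lactone and so is the other.

The single change between the two structures is the group on C2: the methoxy member carries a methoxy group there, the ethyl member an ethyl group. On the left-hand side of each member stand two separate molecules. One is a ketene, in which C2 is double-bonded to C9 and C9 is double-bonded to an oxygen atom; C2 also bears a methyl group and the changed group. The other is butanal, with C1 double-bonded to O8. On the right-hand side of each member stands one molecule, a beta-lactone with a four-membered ring. The ring runs through C1, C2, C9 and O8. In both members, C2-C1 is a new bond and C9-O8 is a new bond; neither exists on the left-hand side. C2-C9 drops to a single bond, and C1-O8 drops to a single bond. On the left-hand side the methoxy group is bonded through its oxygen directly to C2, and the ethyl group through its methylene carbon. On the right-hand side each group stands on that very atom, C2, now a ring carbon bonded to both C1 and C9.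

Lower means further towards the negative; at 1.0 kcal/mol or less apart, two reaction energies are too close to call; a reaction energy is, for both members, the difference between the separate, relaxed molecules of the two sides, left-hand side subtracted from right-hand side; only the medium changes; the reaction energies stay electronic and at B3LYP-D3(BJ)/def2-SVP; reactants and products keep their gas-phase structures, and the solvent model is applied to these in a single-point calculation. Taken in the gas phase, the reaction energy is -41.4 kcal/mol in the methoxy member's case and -34.3 kcal/mol in the ethyl member's; the difference comes to 7.1 kcal/mol, and the lower value belongs to the methoxy member. In a conductor-like polarizable continuum model of acetonitrile the methoxy member shows a reaction energy of -40.7 kcal/mol, the ethyl member one of -34.5 kcal/mol; the difference comes to 6.2 kcal/mol, and the lower value belongs to the methoxy member. Subtracting the methoxy member's reaction energy from the ethyl member's gives the energy of a formal exchange: the ethyl member's reaction forwards, the methoxy member's backwards. The methoxy member's reaction energy shifts by +0.7 kcal/mol between the gas phase and the conductor-like model of acetonitrile; the ethyl member's shifts by -0.2 kcal/mol; with its sign, the difference is +7.1 kcal/mol before and +6.2 kcal/mol after the change, 0.9 kcal/mol apart. In this class, where 461 pairs of 357 reactions are counted, a pair's difference changes by a median of 0.3 kcal/mol, against 0.5 kcal/mol for a reaction energy alone, both as sizes; in eight pairs out of ten the change is 0.8 kcal/mol or less; 393 pairs can be ranked in the gas phase, and in the conductor-like model of acetonitrile the ranking is unchanged in 383, reversed in none and lost, as too close, in 10; this pair was itself counted. Given a further pair from this class, carry the difference in the gas phase over unchanged; eight times out of ten the difference in the conductor-like model of acetonitrile lies within 0.8 kcal/mol of that; the ranking is kept in 383 of 393 ranked pairs; one reaction energy alone shifts by 0.5 kcal/mol in the median, more than the 0.3 kcal/mol of a difference but short of double; the 0.8 kcal/mol reflects how the differences scatter, not how accurate the continuum model is. In this pair the difference changes by 0.9 kcal/mol, outside the rule's 0.8 kcal/mol; the ranking is the same both times: the methoxy member lies lower in the gas phase and in the conductor-like model of acetonitrile.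

How often such an estimate holds was counted on some computed cases of the class; for further cases it may hold less often.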